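What sits on and next to the reacting atoms? The step is drawn as `CC[C@@]1(C(=O)OC)C[C@@H:9]2[CH:4]=[CH:2][C@H:8]1[N:7]=[N:6]2>>CC[C@@]1(C(=O)OC)C[CH:9]=[CH:4][CH:2]=[CH:8]1.[N:6]#[N:7]`. C8 and C9 are the two bridgehead carbons, and each carries one hydrogen. The nitrogens N6 and N7 span these bridgeheads through their double bond. C8 is bonded to a quaternary carbon that bears an ethyl group and a methyl ester group. C9 is bonded to a methylene group, which links it to that same quaternary carbon. On the other side of the cage, the double bond C2-C4 joins the two bridgeheads through its ends.

Which bonds have to change? C9-N6 and N7-C8 break, and the two nitrogens leave as dinitrogen. C9-C4 rises to a double bond, C8-C2 rises to a double bond, and C2-C4 drops to a single bond. The six-membered carbon ring stays, now with two conjugated double bonds. As drawn, from left to right, this step is a retro-Diels-Alder loss of dinitrogen from the bicyclic adduct of an azine and an alkene.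

How high should the climb be, and how much energy should come out? The forecaster reasoned that the nitrogen-nitrogen double bond would only have to contract to a triple bond. It reasoned that the developing diene would be stabilized at the transition state. Both points were expected to keep the barrier down. The forecaster expected the reaction energy to be strongly negative. It reasoned that forming dinitrogen and opening the bicyclic cage would outweigh the loss of two carbon-nitrogen single bonds.

What does the calculation say about the climb? Unless something else is named, an energy here is an electronic energy at ωB97M-V/def2-TZVP on geometries from B3LYP-D3(BJ)/def2-SVP in the gas phase, and a barrier is counted from the reactant at its lowest located minimum. The saddle point of this step stands at a 10.5 kcal/mol barrier in electronic energy above the reactant at its lowest located minimum at ωB97M-V/def2-TZVP//B3LYP-D3(BJ)/def2-SVP in the gas phase. The blind forecast of 22.0 kcal/mol for the barrier in electronic energy above the reactant at its lowest located minimum at ωB97M-V/def2-TZVP//B3LYP-D3(BJ)/def2-SVP in the gas phase was 11.5 kcal/mol too high.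

Where else can the count begin? The end of the path itself offers a second zero, and it gives a 10.5 kcal/mol barrier in electronic energy above the minimum at the reactant end of the path at ωB97M-V/def2-TZVP//B3LYP-D3(BJ)/def2-SVP in the gas phase.

What happens when the structures stay and the method of the energy changes? Keeping the structures of the saddle point and of the minima on both sides as B3LYP-D3(BJ)/def2-SVP gave them, the barrier in electronic energy above the reactant at its lowest located minimum in the gas phase is 7.1 kcal/mol at B3LYP-D3(BJ)/def2-SVP, 10.9 kcal/mol at ωB97X-D/6-311+G(d,p), 10.7 kcal/mol at ωB97X-D/def2-TZVP and 10.5 kcal/mol at ωB97M-V/def2-TZVP. Taken one at a time, set against B3LYP-D3(BJ)/def2-SVP, ωB97X-D/6-311+G(d,p)//B3LYP-D3(BJ)/def2-SVP raises the barrier, counted from the reactant at its lowest located minimum, by 3.8 kcal/mol, both in electronic energy in the gas phase. Set against B3LYP-D3(BJ)/def2-SVP, ωB97X-D/def2-TZVP//B3LYP-D3(BJ)/def2-SVP raises the barrier, counted from the reactant at its lowest located minimum, by 3.6 kcal/mol, both in electronic energy in the gas phase.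

Where does the step lead? The step shows a reaction energy in electronic energy between the minima at the two ends of the path at ωB97M-V/def2-TZVP//B3LYP-D3(BJ)/def2-SVP in the gas phase that comes to -38.5 kcal/mol. It has a reaction energy in electronic energy between the minima at the two ends of the path at B3LYP-D3(BJ)/def2-SVP in the gas phase that comes to -36.3 kcal/mol. It comes with a reaction energy in electronic energy between the separate, relaxed molecules of the two sides at ωB97M-V/def2-TZVP//B3LYP-D3(BJ)/def2-SVP in the gas phase that comes to -36.9 kcal/mol. The blind forecast of -52.0 kcal/mol for the reaction energy in electronic energy between the separate, relaxed molecules of the two sides at ωB97M-V/def2-TZVP//B3LYP-D3(BJ)/def2-SVP in the gas phase was 15.1 kcal/mol too low.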